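On the left of `CS[C:8](=[S:5])[O:4][c:3]1ccccc1C#N>>CS[C:8]([S:5][c:3]1ccccc1C#N)=[O:4]`, C8 carries three heteroatoms: the sulfur of a methylsulfanyl group, a doubly bonded S5 and a singly bonded O4. O4 links C8 to C3, a carbon of a benzene ring, and the ring carbon next to C3 bears a cyano group. As drawn, from left to right, this step is a 1,3 shift of an aryl group from oxygen to sulfur in O-aryl thiono compounds. S5 in this drawing is terminal, bonded to C8 alone, and the ring holds six carbons, with hydrogen on the four positions that carry neither O4 nor the cyano group. At the ring carbon, C3-O4 breaks and C3-S5 forms. At C8, O4-C8 rises to a double bond and C8-S5 drops to a single bond. New in the product `CS[C:8](=[O:4])[S:5][c:3]1ccccc1C#N` are the link from S5 to the ring, which makes S5 a bridge between C3 and C8, and a carbonyl group at C8, with O4 as its terminal oxygen. Both barriers are electronic energies in the gas phase, counted from the reactant at its lowest located minimum, on geometries from B3LYP-D3(BJ)/def2-SVP. -2.6 kcal/mol: by so much this step's barrier moves from M06-2X/def2-TZVP, 41.5 kcal/mol, to ωB97M-V/def2-TZVP, 38.9 kcal/mol. Computed alike, 253 steps of its class show a median move of -2.6 kcal/mol; eight of ten of those steps lie between -2.8 kcal/mol and -2.4 kcal/mol: this step lies inside that span. On a next step computed alike the M06-2X/def2-TZVP barrier and the class's median together estimate the barrier that ωB97M-V/def2-TZVP would give, allowance 0.2 kcal/mol: in the class itself that held for eight of ten or more of the steps. This step's own barriers, 41.5 kcal/mol at M06-2X/def2-TZVP and 38.9 kcal/mol at ωB97M-V/def2-TZVP, differ by 2.6 kcal/mol; counting the median in, the sum is 38.9 kcal/mol, the distance 0.0 kcal/mol: within the allowance. This step does not belong to the 253 steps counted.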